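`C[C:10]([CH3:1])=[CH:2][N-:5][N+:8]#[C:6]c1cccc([N+](=O)[O-])c1`

The bond to be made is H1-C6 and the bond to be broken is H1-C1, in this reaction: `C[C:10]([CH3:1])=[CH:2][N-:5][N+:8]#[C:6]c1cccc([N+](=O)[O-])c1>>C[C:10](=[CH2:1])/[CH:2]=[N:5]\[N:8]=[CH:6]\c1cccc([N+](=O)[O-])c1`. The step drawn here, read from left to right, is a [1,6] shift of hydrogen from a methyl group, cis to the dipole on the far carbon of the vinyl group, to the nitrile carbon of an N-vinyl nitrile imine, giving an azine. This shift is one of two rival steps of this nitrile imine, and this calculation does not show it to beat the other, ring closure to a 4H-pyrazole.

In the reactant, C6 is triply bonded to N8, which bears a formal positive charge, and N5 bears a formal negative charge. C1 is one of two methyl groups on C10, and H1 is one of the three hydrogens of that methyl group. C6 carries a meta-nitrophenyl ring and has no hydrogen. The chain between the two reacting carbons runs through C10, C2, N5 and N8, which makes six atoms from C1 to C6 inclusive.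

The product is an azine: two carbon-nitrogen double bonds, joined through the bond between the two nitrogens. C6 now bears the former H1 beside its nitrophenyl ring, and C1, with two hydrogens, is a methylene end. One bond forms and one breaks, and four more change as drawn. C1-C10 rises to a double bond and C2-N5 rises to a double bond. C10-C2 drops to a single bond, and N8-C6 drops from a triple to a double bond. The product has no formal charge on either nitrogen. As drawn, C10 stands cis to N8 across C2-N5. Across N8-C6, H1 stands cis to N5 and the nitrophenyl ring trans to it.

The level is B3LYP-D3(BJ)/def2-SVP in the gas phase, for geometries and harmonic frequencies too; each reaction energy is the difference between the reactant and the product, each at its lowest located minimum: what the product side has, less what the reactant side has; in this class one molecule becomes another; the free energies refer to 298.15 K and to ideal gases at 1 atm each; by the entropy term is meant minus the temperature times the step's change of entropy: plus where entropy falls, minus where it rises. This step's reaction energy: -20.8 kcal/mol in electronic energy, -18.4 kcal/mol in free energy; the correction is +2.4 kcal/mol. The entropy term alone comes to +2.0 kcal/mol: as many molecules leave as entered, and what changes is mostly vibration; what is left of the correction, +0.4 kcal/mol, is zero-point energy and thermal enthalpy. Class aside, over 17,607 computed steps in which one molecule becomes another, none larger than 26 non-hydrogen atoms, +0.1 kcal/mol is the median correction, and from -1.6 kcal/mol to +3.1 kcal/mol lie four in five; so the rule by the count of molecules reads, for a step of no known class: its electronic reaction energy unchanged, with 3.0 kcal/mol as the margin. Counting this class alone, 99 steps give a median correction of +1.4 kcal/mol, four in five between +0.6 kcal/mol and +2.5 kcal/mol; the step told here stands inside that range. The class's own rule puts the reaction energy in free energy of a further step of the class at its electronic reaction energy plus 1.4 kcal/mol, margin 1.1 kcal/mol, that range's farthest reach from its median, which covers at least four in five of the counted steps; the margins told here describe the correction's spread, not the reaction energy's accuracy; a class whose margin is over half of its median (1.1 kcal/mol on 1.4 kcal/mol) settles the correction's sign in four cases of five and leaves its size between +0.6 kcal/mol and +2.5 kcal/mol: the sign carries over, the amount does not. This step by the count of molecules: -20.8 kcal/mol unchanged, against -18.4 kcal/mol from the calculation, a gap of 2.4 kcal/mol, inside the count's margin of 3.0 kcal/mol. With the class known, -20.8 kcal/mol plus 1.4 kcal/mol comes to -19.4 kcal/mol, which leaves 1.0 kcal/mol to the computed -18.4 kcal/mol, inside the class's margin of 1.1 kcal/mol; of the two the class's rule lands nearer. This step's electronic reaction energy is better taken from ωB97M-V/def2-TZVP, which on the same geometries gives -27.9 kcal/mol.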